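B: What does it cost to carry `C/[CH:5]=[CH:3]/[CH-:8][N+:2](c1cc(F)cc(F)c1)=[CH2:1]>>C[C@@H:5]1[CH2:1][N:2](c2cc(F)cc(F)c2)[CH:8]=[CH:3]1` from left to right, and how much of the new bond exists at the top of the climb?

A: The step drawn here, read from left to right, is a 1,5-electrocyclisation of a C-vinyl azomethine ylide.

B: Take me through the left side. What is joined to what?

A: A chain of five heavy atoms runs C1, N2, C8, C3, C5. C1 is a methylene end, double-bonded to N2, and N2 bears the formal positive charge and a difluorophenyl ring. C8 carries the formal negative charge. C3 and C5 are joined by a double bond, and C5 bears a methyl group.

B: And the right side?

A: The two ends of the chain have met. The product holds a five-membered ring with one nitrogen in it. C1-C5 forms, N2-C1 drops to a single bond, C3-C5 drops to a single bond, and C8-C3 rises to a double bond.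

B: The drawing puts no formal charge on C1 or C5. What do they hold in the calculation, and does that shift on the way to the top?

A: One convention: by bond order is meant the Wiberg bond order in the IAO basis, by charge the IAO charge, at B3LYP-D3(BJ)/def2-SVP. The calculation places -0.35 e on C1 at the reactant end of the path and -0.17 e on C5. Beside these stand -0.31 e on C1 at the transition state and -0.15 e on C5.

B: What separates those two carbons at the saddle point?

A: The optimised structure shows C1-C5 measuring 2.52 Å, set against C1-C5 measuring 1.56 Å at the product end of the path.

B: How much bond is that?

A: The structure carries a C1-C5 bond order of 0.42 at the transition state, and C1-C5 has covered 30% of the way to its product bond order.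

B: And where do N2-C1, C3-C5 and C8-C3 stand?

A: In the same structure we find an N2-C1 bond order of 1.23, a C3-C5 bond order of 1.43 and a C8-C3 bond order of 1.49.

B: Where between reactant and product does that put the transition state, and does anything stop on the way?

A: The transition state is early, and the path runs in one stage.

B: Then the cost. How high is the climb?

A: For the energies, the level is B3LYP-D3(BJ)/def2-TZVP//B3LYP-D3(BJ)/def2-SVP in the gas phase, the energies are given in electronic energy with zero-point energy and a barrier is counted from the minimum at the reactant end of the path, unless something else is named. The calculation gives a barrier of 8.2 kcal/mol above the minimum at the reactant end of the path, in electronic energy with zero-point energy at B3LYP-D3(BJ)/def2-TZVP//B3LYP-D3(BJ)/def2-SVP in the gas phase.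

B: Where does the step end?

A: The path closes with a -39.7 kcal/mol reaction energy between the minima at the two ends of the path, in electronic energy with zero-point energy at B3LYP-D3(BJ)/def2-TZVP//B3LYP-D3(BJ)/def2-SVP in the gas phase.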